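Bonds to track in `C[C@H:1]1[CH:5]=[C:9](Cl)[CH2:4][S:7]1(=O)=O>>C/[CH:1]=[CH:5]\[C:9](Cl)=[CH2:4].O=[S:7]=O`. C1-S7 breaks and C4-S7 breaks, with S7 leaving as `O=S=O`. C1-C5 rises to a double bond, C9-C4 rises to a double bond, and C5-C9 drops to a single bond. The chlorine stays on C9 and the methyl group stays on C1. As drawn, from left to right, this step is a cheletropic loss of sulfur dioxide from a 3-sulfolene to a diene.

Two things are open. How high is the saddle point on the way out of the ring? And how many different numbers can be called the barrier of that one saddle point, once the kind of energy or the method changes?

Note the convention before writing down any number: the level is ωB97M-V/def2-TZVP//B3LYP-D3(BJ)/def2-SVP in the gas phase and the energies are given in electronic energy, unless something else is named; a barrier is counted from the reactant at its lowest located minimum. For this step the calculation has a barrier in electronic energy above the reactant at its lowest located minimum at ωB97M-V/def2-TZVP//B3LYP-D3(BJ)/def2-SVP in the gas phase that comes to 37.9 kcal/mol.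

Now keep the same saddle point and walk through the kinds of energy, beginning from that bare electronic value. Zero-point energy is the energy of vibration that a molecule keeps even in its lowest vibrational state. Adding it brings us to a barrier in electronic energy with zero-point energy above the reactant at its lowest located minimum at ωB97M-V/def2-TZVP//B3LYP-D3(BJ)/def2-SVP in the gas phase that comes to 35.7 kcal/mol. Next along comes a barrier in enthalpy above the reactant at its lowest located minimum at ωB97M-V/def2-TZVP//B3LYP-D3(BJ)/def2-SVP in the gas phase that comes to 36.1 kcal/mol. The next entry is a barrier in free energy (harmonic, 1 atm) above the reactant at its lowest located minimum at ωB97M-V/def2-TZVP//B3LYP-D3(BJ)/def2-SVP in the gas phase that comes to 35.1 kcal/mol, and changing the standard state gives a barrier in free energy (harmonic, 1 M) above the reactant at its lowest located minimum at ωB97M-V/def2-TZVP//B3LYP-D3(BJ)/def2-SVP in the gas phase that comes to 35.1 kcal/mol. The low modes get their own treatment in a barrier in free energy (low modes after Grimme, 1 atm) above the reactant at its lowest located minimum at ωB97M-V/def2-TZVP//B3LYP-D3(BJ)/def2-SVP in the gas phase that comes to 35.1 kcal/mol, and with the other standard state in a barrier in free energy (low modes after Grimme, 1 M) above the reactant at its lowest located minimum at ωB97M-V/def2-TZVP//B3LYP-D3(BJ)/def2-SVP in the gas phase that comes to 35.1 kcal/mol.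

Back at the level of the geometries, the same walk comes as shifts. Going from electronic energy to electronic energy with zero-point energy at B3LYP-D3(BJ)/def2-SVP in the gas phase lowers the barrier, counted from the reactant at its lowest located minimum, by 2.2 kcal/mol, and going from electronic energy to enthalpy at B3LYP-D3(BJ)/def2-SVP in the gas phase lowers the barrier, counted from the reactant at its lowest located minimum, by 1.8 kcal/mol. Then going from electronic energy to free energy (harmonic, 1 atm) at B3LYP-D3(BJ)/def2-SVP in the gas phase lowers the barrier, counted from the reactant at its lowest located minimum, by 2.8 kcal/mol, and going from electronic energy to free energy (low modes after Grimme, 1 M) at B3LYP-D3(BJ)/def2-SVP in the gas phase lowers the barrier, counted from the reactant at its lowest located minimum, by 2.9 kcal/mol.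

From here on, the kind of energy stays bare and the method is what gets swapped. The optimised saddle point and minima stay as they are, and only the energy evaluated on them is new. The barrier in electronic energy above the reactant at its lowest located minimum in the gas phase, always with the saddle point and the minima on both sides as optimised at B3LYP-D3(BJ)/def2-SVP, comes to 23.1 kcal/mol at B3LYP-D3(BJ)/def2-SVP, 26.1 kcal/mol at B3LYP-D3(BJ)/6-31G(d), 33.4 kcal/mol at ωB97X-D/6-311+G(d,p), 37.8 kcal/mol at ωB97X-D/def2-TZVP and 37.9 kcal/mol at ωB97M-V/def2-TZVP.

Taking these one at a time against the level of the geometries is worth doing too. Set against B3LYP-D3(BJ)/def2-SVP, B3LYP-D3(BJ)/6-31G(d)//B3LYP-D3(BJ)/def2-SVP raises the barrier, counted from the reactant at its lowest located minimum, by 3.0 kcal/mol, both in electronic energy in the gas phase. Then, set against B3LYP-D3(BJ)/def2-SVP, ωB97X-D/6-311+G(d,p)//B3LYP-D3(BJ)/def2-SVP raises the barrier, counted from the reactant at its lowest located minimum, by 10.3 kcal/mol, both in electronic energy in the gas phase. And set against B3LYP-D3(BJ)/def2-SVP, ωB97X-D/def2-TZVP//B3LYP-D3(BJ)/def2-SVP raises the barrier, counted from the reactant at its lowest located minimum, by 14.7 kcal/mol, both in electronic energy in the gas phase.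

Where does the step lead, from `C[C@H]1C=C(Cl)CS1(=O)=O` to the diene `C=C(Cl)/C=C\C` and `O=S=O`? The calculation returns a reaction energy in electronic energy between the minima at the two ends of the path at B3LYP-D3(BJ)/def2-SVP in the gas phase that comes to 2.4 kcal/mol alongside a reaction energy in electronic energy between the minima at the two ends of the path at ωB97M-V/def2-TZVP//B3LYP-D3(BJ)/def2-SVP in the gas phase that comes to 13.8 kcal/mol.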